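Start with the ethyl member, drawn as `CC[N+:7](=[CH2:3])[O-:5].FC(F)[C:8]#[CH:4]>>CC[N:7]1[CH2:3][C:8](C(F)F)=[CH:4][O:5]1`. On one side stands the nitrone `[CH2:3]=[N+:7]([O-:5])CC`. Its N7 bears the ethyl group and a formal positive charge, and N7 is bonded to the methylene end C3 and to O5, which carries a formal negative charge. On the other side stands the alkyne `[CH:4]#[C:8]C(F)F`, with the difluoromethyl group on C8 and a hydrogen on C4.

Which bonds must change? Two bonds form: C3-C8 and O5-C4. The reacting atoms make a ring of five atoms at the transition state. In the drawn product `CC[N:7]1[CH2:3][C:8](C(F)F)=[CH:4][O:5]1`, C3-N7 drops to a single bond, and C8-C4, drawn triple in the alkyne, is drawn double. The ring of this product runs through N7, C3, C8, C4 and O5, and the difluoromethyl group stays on C8. All four members draw these same connections.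

What differs between the members? Only the group on N7. The alkyne is the same throughout. In `[CH2:3]=[N+:7]([O-:5])CC(=O)OC` the group is (methoxycarbonyl)methyl, with an ester group one carbon away from N7. In `[CH2:3]=[N+:7]([O-:5])C1CC1` it is cyclopropyl, and in `[CH2:3]=[N+:7]([O-:5])c1ccccc1` it is phenyl, a ring bonded straight to N7. The members fall into two pairs as drawn. Ethyl and (methoxycarbonyl)methyl reach N7 through a methylene carbon, while cyclopropyl and phenyl reach it through a ring carbon. In every member the varied group stands on the atom between C3 and O5, and it takes part in neither forming bond.

What order of barriers might the structures alone suggest? The forecaster reasoned that the main interaction would run from the filled orbital of the nitrone to the empty orbital of the fluorinated alkyne. It reasoned that added electron density on the nitrone would bring a lower barrier, and that withdrawal or delocalization of that density would bring a higher one. The forecaster expected that the ethyl member would have the lowest barrier as a plain donating alkyl case. The forecaster thought that the cyclopropyl member would come just above ethyl. The ester of the (methoxycarbonyl)methyl group was thought to pull density out of the nitrone and lift the barrier above both alkyl cases. The forecaster expected that the phenyl member would stand highest, because its conjugation would delocalize the dipole and would cost energy when lost on the way to the transition state.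

How high are the barriers, then? Here the level is ωB97M-V/def2-TZVP//B3LYP-D3(BJ)/def2-SVP in the gas phase, energies are told in electronic energy and a barrier is measured from the separated molecules, save where something else is named. The blind forecast that the barriers would rise in the order the ethyl member, the cyclopropyl member, the (methoxycarbonyl)methyl member and the phenyl member does not hold: in rising order of the barrier in electronic energy above the separated molecules at ωB97M-V/def2-TZVP//B3LYP-D3(BJ)/def2-SVP in the gas phase: the phenyl member, 6.7 kcal/mol, and the (methoxycarbonyl)methyl member, 7.5 kcal/mol, about the same; the ethyl member, 9.1 kcal/mol, and the cyclopropyl member, 9.7 kcal/mol, about the same. Across the members the calculation spans a range of 3.0 kcal/mol between the lowest and the highest value of the barrier in electronic energy above the separated molecules at ωB97M-V/def2-TZVP//B3LYP-D3(BJ)/def2-SVP in the gas phase in the series. Beside it stands a range of 3.5 kcal/mol between the lowest and the highest value of the barrier in electronic energy above the separated molecules at B3LYP-D3(BJ)/def2-SVP in the gas phase in the series.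

What separates the two sides of the reaction for each member? In rising order of the reaction energy in electronic energy between the separate, relaxed molecules of the two sides at ωB97M-V/def2-TZVP//B3LYP-D3(BJ)/def2-SVP in the gas phase: the (methoxycarbonyl)methyl member, -59.2 kcal/mol, and the phenyl member, -58.9 kcal/mol, about the same; the cyclopropyl member, -57.1 kcal/mol; the ethyl member, -55.8 kcal/mol.

Does the reaction energy go along with the barrier here?

Among the four members, in every pair that differs in both, the lower barrier in electronic energy above the separated molecules at ωB97M-V/def2-TZVP//B3LYP-D3(BJ)/def2-SVP in the gas phase goes with the lower reaction energy between the separate, relaxed molecules of the two sides.

How far have the two forming bonds come at the transition state? The bond orders are of Wiberg's kind, in the IAO basis, at B3LYP-D3(BJ)/def2-SVP. The transition state is early in all four members. On average the two forming bonds stand at 31% of their change in bond order at the transition state of the ethyl member, and on average the two forming bonds stand at 31% of their change in bond order at the transition state of the cyclopropyl member. For the remaining pair, on average the two forming bonds stand at 28% of their change in bond order at the transition state of the (methoxycarbonyl)methyl member, and on average the two forming bonds stand at 28% of their change in bond order at the transition state of the phenyl member.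

How evenly do the two bonds share that change? C3-C8 and O5-C4 are about equally far along at the transition state of the ethyl member, and the optimised structure carries a synchronicity of 0.99 at the transition state of the ethyl member. The other three members carry a synchronicity of 0.99 at the transition state of the (methoxycarbonyl)methyl member, a synchronicity of 0.96 at the transition state of the cyclopropyl member and a synchronicity of 0.97 at the transition state of the phenyl member.

What distance separates O5 from C4 at that point? The optimised structures of the two pairs drawn with an alkyl chain or ring have O5-C4 at 2.06 Å at the transition state of the ethyl member and O5-C4 at 2.08 Å at the transition state of the cyclopropyl member. The calculation places the remaining two at O5-C4 at 2.10 Å at the transition state of the (methoxycarbonyl)methyl member and O5-C4 at 2.12 Å at the transition state of the phenyl member.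

And the O5-C4 distance at the transition state, does it go along with the barrier?

Among the four members, in every pair that differs in both, the lower barrier in electronic energy above the separated molecules at ωB97M-V/def2-TZVP//B3LYP-D3(BJ)/def2-SVP in the gas phase goes with the longer O5-C4 distance at the transition state; in one further pair the barrier differs though that distance does not.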